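The first reaction: `C/[CH:13]=[C:6](/C)[C:14](N)=[CH2:4].[H][H]>>C[CH2:13]/[C:6](C)=[C:14](\N)[CH3:4]`. The second reaction: `C=[C:11]=[CH2:1].CN(N)[C:2](=O)[O:10]C>>C=[C:11]([O:10]C)[CH2:1][C:2](=O)N(C)N`.

Between hydrogen adding to the two ends of an amino diene and an allene splitting the carbon-oxygen bond of a methyl carbamate, which has the higher barrier, and is the gap between them the same in electronic energy and in free energy?

Start with the diene, and read it along the chain. One end, C4, is a bare methylene. Next to it stands C14, which carries the amino group. Then comes C6, which carries a methyl group, and the chain ends at C13, which carries a hydrogen and a methyl group of its own. That gives two carbon-carbon double bonds joined by one single bond. The partner is plain hydrogen, Ha joined to Hb, with nothing else attached.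

Now go across the arrow. C13-Ha forms, C4-Hb forms and Ha-Hb breaks. No carbon-carbon bond forms or breaks, but the double bonds shift: C4-C14 drops to a single bond, C13-C6 drops to a single bond, and C14-C6 rises to a double bond. The product has one carbon-carbon double bond, in the middle of the chain, between C14 and C6. The old methylene C4 is now a methyl group on C14, next to the amino group. C13 and its methyl group now make an ethyl group on C6, next to the methyl group that was there from the start. Neither carbon of the double bond has a hydrogen on it. Trace the changing bonds and the path runs from Hb through Ha, C13, C6, C14 and C4 back to Hb. Those six atoms are the ring that the reacting atoms form at the transition state.

Turn to the allene. It is the plainest of its kind: a central carbon, C11, with a double bond to the methylene C1 and a double bond to a second methylene that carries no label. The other molecule is a methyl carbamate. Its carbonyl carbon C2 holds the carbonyl oxygen, the methoxy oxygen O10, and a nitrogen that bears a methyl group and an amino group.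

Across the arrow, C1-C2 forms, C11-O10 forms and C2-O10 breaks, while C1-C11 drops to a single bond. The methoxy group has changed hosts: it left the carbonyl carbon and now sits on C11, which gives an enol ether. C1 has become a methylene link between C11 and C2. The carbonyl and its nitrogen group stay on C2, and the carbamate has become a hydrazide. The unlabelled methylene keeps its double bond to C11. Here the changing bonds run from C1 through C2 and O10 to C11 and back to C1, and those four atoms are the ring of reacting atoms at the transition state.

Lay the two drawings next to each other. In each, two bonds form and one breaks, and each starts with two carbon-carbon double bonds and ends with one. Neither touches a bond to nitrogen. The bond that breaks joins two hydrogens in the first reaction and joins carbon to oxygen in the second. The new bonds are two carbon-hydrogen bonds in the first reaction, and one carbon-carbon and one carbon-oxygen bond in the second. The skeletons differ too: an open chain with an amino group on one side, an allene and a carbonyl compound on the other.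

Counting up the atoms that change partners across both drawings, in the first reaction a hydrogen is among the atoms whose bonds form or break, in the second reaction none is; both start from two molecules and end as one; the two are paired because their electronic barriers lie within 5.0 kcal/mol, their heavy atoms within three, they share no molecule and are not of one class.

The level is ωB97M-V/def2-TZVP on geometries from B3LYP-D3(BJ)/def2-SVP in the gas phase throughout; each barrier is counted from the separated molecules.

Temperature 298.15 K; zero-point and thermal terms from a frequency calculation at B3LYP-D3(BJ)/def2-SVP.

The first reaction's barrier in kcal/mol: electronic energy 53.0; with zero-point energy 55.6; enthalpy 53.4; free energy (harmonic, 1 atm) 63.5; free energy (low modes after Grimme, 1 M) 61.3.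

The second reaction's barrier in kcal/mol: electronic energy 56.9; with zero-point energy 57.7; enthalpy 56.6; free energy (harmonic, 1 atm) 70.2; free energy (low modes after Grimme, 1 M) 68.2.

At 298.15 K a move of the standard state from 1 atm to 1 M takes 1.9 kcal/mol (RT ln 24.46) off both free-energy barriers: two molecules become one saddle point in each reaction.

What is left of the last step once the standard state is set aside, -0.3 in the first reaction and -0.1 kcal/mol in the second, is the low modes' treatment after Grimme.

The second reaction's barrier is the higher in both: by 3.9 kcal/mol in electronic energy and by 6.9 kcal/mol in free energy (low modes after Grimme, 1 M), a gap wider by 3.0 kcal/mol.

Zero-point energy gives +1.8, the step to enthalpy -1.1, the step to free energy -3.5 and the last step -0.2 kcal/mol to the first reaction's barrier less the second's; a plus raises the first reaction's barrier against the second's.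

No other step moves the gap as far as the step to free energy does; in 42 of every 100 pairs of this kind (a hydrogen at the changing bonds in one reaction alone; both from two molecules to one) chosen as this one is, computed alike, in which one step leads at all, the same step leads; the parts of the step to free energy and of zero-point energy have opposite signs.

Going from enthalpy to free energy (harmonic, 1 atm) moves the second reaction's barrier by +13.6 and the first reaction's by +10.1 kcal/mol: the second reaction's step is the higher by 3.5 kcal/mol.

The first reaction: translation +8.4, rotation +0.9, vibrations +0.8 kcal/mol: together the step of +10.1 kcal/mol from enthalpy to free energy (harmonic, 1 atm).

The second reaction's step from enthalpy to free energy (harmonic, 1 atm), +13.6 kcal/mol, by its parts: +10.8 from translation, +4.8 from rotation, -2.0 kcal/mol from vibrations.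

The gap between the two steps comes from the motion of whole molecules (translation and rotation), 6.3 kcal/mol; 2.8 kcal/mol of it is taken back by the vibrations; in 82 of 100 pairs of this kind in which this step leads the larger of the two differences comes from the motion of whole molecules.

In this pair the two zero-point steps stand the other way round; in 67 of 100 pairs of this kind the zero-point step is the lower where a hydrogen is among the atoms whose bonds form or break; this share is counted over all pairs of the kind, and asks only which zero-point step is the lower.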